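Structures first. I read the drawing from left to right: `C/[N+:1]([CH2-:10])=[CH:5]/[C:3](C)=[O:2].C[C:7]#[C:9]CO>>C[N:1]1[CH2:10][C:9](CO)=[C:7](C)[C@H:5]1[C:3](C)=[O:2]`.

N1 carries a methyl group and the formal positive charge. Two carbons are bonded to N1 as well: C10, a methylene end with the formal negative charge, and C5, which holds one hydrogen. C5 is bonded to C3. C3 is the carbon of a carbonyl group, with O2 as its oxygen and a methyl group as its other neighbour. So a carbonyl group sits right next to one of the reacting carbons, and C10 bears only hydrogens besides N1. Now the second molecule. C7 and C9 are joined by a triple bond. C7 bears a methyl group. C9 bears a hydroxymethyl group.

As drawn, from left to right, this step is a 1,3-dipolar cycloaddition of an azomethine ylide to an alkyne.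

I read the right side of the drawing. C5-C7 forms. C10-C9 forms. Two bonds form. The product holds a five-membered ring with a nitrogen in it. In that ring, N1 lies between C5 and C10. C7-C9 is drawn as a triple bond on the left and as a double bond on the right, and N1-C5 as a double bond on the left and as a single bond on the right. The carbon with the methyl group, C7, is joined to C5. The carbon with the hydroxymethyl group, C9, is joined to C10. The carbonyl group stays on C5, and the methyl group stays on N1.

That is the drawing. I turn to the energies and fix the terms: here the level is B3LYP-D3(BJ)/def2-SVP in the gas phase, energies are told in electronic energy and a barrier is measured from the complex of the two partners, save where something else is named. Charges are IAO charges and bond orders are Wiberg bond orders in the IAO basis.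

The atoms to watch are C5 and C7, then C10 and C9. In the calculation, 1% into the stretch of the path in which the bonds change, the electronic energy at B3LYP-D3(BJ)/def2-SVP in the gas phase stands at 11.8 kcal/mol above the complex of the two partners; C5-C7 is 2.86 Å long (bond order 0.05), C10-C9 is 2.69 Å long (0.06).

Where does the transition state lie? 30% of the stretch of the path in which the bonds change lies before the transition state.

How high does it stand? The calculation gives a barrier of 17.1 kcal/mol at B3LYP-D3(BJ)/def2-SVP in the gas phase, in electronic energy, above the complex of the two partners. Beside it stands a barrier of 17.7 kcal/mol at ωB97M-V/def2-TZVP//B3LYP-D3(BJ)/def2-SVP in the gas phase, in electronic energy, above the complex of the two partners.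

How far along is the transition state by the bond orders? The two forming bonds have made 24% of their change in bond order at the transition state, on average: by that measure (under 40% early, over 60% late) it is early; where it lies on the way, in per cent of the stretch, is another measure. The path has a single stage.

I return to C5-C7 and C10-C9. On the computed path, 49% into the stretch of the path in which the bonds change, the electronic energy at B3LYP-D3(BJ)/def2-SVP in the gas phase stands at 10.5 kcal/mol above the complex of the two partners; C5-C7 is 2.36 Å long (bond order 0.39), C10-C9 is 1.92 Å long (0.64).

The path goes on beyond the point at 49% of that stretch: the energy there is still 61.0 kcal/mol above the minimum at the product end of the path. The step as a whole has a reaction energy of -50.5 kcal/mol at B3LYP-D3(BJ)/def2-SVP in the gas phase, in electronic energy, between the minima at the two ends of the path.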